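How high is the barrier of `[H]/N=C([N:2]=C)/[CH:4]=[CH:7]/C>>[H]/N=C1\[N+:2](=C)[C@H:7](C)[CH-:4]1`, how far does it differ between two kinds of calculation, and what carries over to a next step of this sort?

Sorted by what happens to the bonds, this step stands with steps that start from one molecule, from a public data set, recomputed alike, in which likewise a carbon-nitrogen bond forms and a carbon-carbon double bond becomes a single bond. The class takes in which changing bonds share an atom and leaves out all else in a structure; in size the members go up to 10 non-hydrogen atoms.

Let us begin with the reactant as drawn, an open-chain molecule with two nitrogens. C4 and C7 are joined by a carbon-carbon double bond, and each of them carries one hydrogen. C7 also carries a methyl group. The other neighbour of C4 is an unlabelled carbon, which bears an imine nitrogen with its hydrogen and has a single bond to N2. N2 has no hydrogen, and it is double-bonded to a methylene end. Along the chain, N2 connects through the unlabelled carbon to C4 and then to C7, which places N2 and C7 at the two ends of that stretch.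

In this step, C7-N2 forms and C4-C7 drops to a single bond. The product holds a new four-membered ring made of N2, C7, C4 and the unlabelled carbon. N2 now bears a formal positive charge, C4 bears a formal negative charge beside its hydrogen, and C7 is bonded to N2, C4, the methyl group and its hydrogen.

Both barriers are electronic energies in the gas phase, counted from the minimum at the reactant end of the path, on geometries from B3LYP-D3(BJ)/def2-SVP. +0.1 kcal/mol: by so much this step's barrier moves from M06-2X/def2-TZVP, 59.3 kcal/mol, to ωB97M-V/def2-TZVP, 59.4 kcal/mol. The class's own record, 96 steps computed alike: a median move of -1.2 kcal/mol, eight of ten from -2.0 kcal/mol to 0.0 kcal/mol: this step lies over the upper end of that span. What carries over to a next step computed alike is the barrier at M06-2X/def2-TZVP plus the class's median, with an allowance of 1.2 kcal/mol, as an estimate of the barrier at ωB97M-V/def2-TZVP: the sum lay that near in eight of ten or more of the steps counted. This step's own barriers, 59.3 kcal/mol at M06-2X/def2-TZVP and 59.4 kcal/mol at ωB97M-V/def2-TZVP, differ by 0.1 kcal/mol; the sum with the median, 58.1 kcal/mol, is 1.3 kcal/mol off, outside the allowance; on this step the median added makes the miss larger, not smaller. This step belongs to the 96 steps counted.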